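Which groups sit on the reacting atoms of `C[C:4]([O:9][C@@H:7](c1ccco1)[CH:6]=[CH2:2])=[NH:3]>>C[C:4](=[O:9])[NH:3][CH2:2]/[CH:6]=[CH:7]\c1ccco1`? C4 carries a methyl group, is bonded to O9 and holds a double bond to N3, which bears one hydrogen. C7 carries the furan ring and one hydrogen, is bonded to O9 and stands next to C6. C6 is doubly bonded to C2, a methylene end. As drawn, from left to right, this step is a [3,3]-sigmatropic rearrangement of an allylic imidate to an amide (the Overman type). Reading across the arrow, N3-C2 forms and O9-C7 breaks; C4-O9 rises to a double bond, C7-C6 rises to a double bond, N3-C4 drops to a single bond and C6-C2 drops to a single bond. At the transition state the reacting atoms form a ring of six atoms, a chair.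

What should the step release? The forecaster reasoned that the amide arrangement would be the stabler one, with its stronger carbonyl double bond. The forecaster reasoned that the new alkene would gain conjugation with the furan ring. The forecaster thought that the cis alkene of the product would cost some of this back. A downhill step was expected on balance.

What should the climb cost? The forecaster argued that a plain imidate would lack the trihalomethyl group that would speed such a shift. The forecaster judged that the chair would be compressed around the furan ring. The forecaster reasoned that the furan ring would ease the breaking bond by stabilizing positive character at C7, and that the nitrogen lone pair would be a good nucleophile toward C2.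

What has to be fixed ahead of any number is the convention: energies are given in electronic energy at ωB97M-V/def2-TZVP//B3LYP-D3(BJ)/def2-SVP in the gas phase and a barrier is counted from the reactant at its lowest located minimum, unless something else is named. How high is the saddle point? The calculation gives a 38.4 kcal/mol barrier in electronic energy above the reactant at its lowest located minimum at ωB97M-V/def2-TZVP//B3LYP-D3(BJ)/def2-SVP in the gas phase. The blind forecast of 28.0 kcal/mol for the barrier in electronic energy above the reactant at its lowest located minimum at ωB97M-V/def2-TZVP//B3LYP-D3(BJ)/def2-SVP in the gas phase proved 10.4 kcal/mol too low.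

But which energy is meant by that figure? Zero-point energy comes next, with a 37.5 kcal/mol barrier in electronic energy with zero-point energy above the reactant at its lowest located minimum at ωB97M-V/def2-TZVP//B3LYP-D3(BJ)/def2-SVP in the gas phase. Enthalpy brings a 37.0 kcal/mol barrier in enthalpy above the reactant at its lowest located minimum at ωB97M-V/def2-TZVP//B3LYP-D3(BJ)/def2-SVP in the gas phase. The harmonic treatment of free energy yields a 39.0 kcal/mol barrier in free energy (harmonic, 1 atm) above the reactant at its lowest located minimum at ωB97M-V/def2-TZVP//B3LYP-D3(BJ)/def2-SVP in the gas phase. The treatment of low modes brings a 38.3 kcal/mol barrier in free energy (low modes after Grimme, 1 atm) above the reactant at its lowest located minimum at ωB97M-V/def2-TZVP//B3LYP-D3(BJ)/def2-SVP in the gas phase. And the standard state? The standard state of a free energy for dissolved species is the reference concentration at which each species is counted. On that footing the harmonic treatment gives a 39.0 kcal/mol barrier in free energy (harmonic, 1 M) above the reactant at its lowest located minimum at ωB97M-V/def2-TZVP//B3LYP-D3(BJ)/def2-SVP in the gas phase.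

How far does the barrier depend on the method? On the geometries optimised at B3LYP-D3(BJ)/def2-SVP, the saddle point's and those of the minima on both sides, the barrier in electronic energy above the reactant at its lowest located minimum in the gas phase comes to 30.5 kcal/mol at B3LYP-D3(BJ)/def2-SVP, 29.7 kcal/mol at B3LYP-D3(BJ)/def2-TZVP, 39.6 kcal/mol at M06-2X/6-31G(d), 38.7 kcal/mol at ωB97X-D/def2-SVP and 38.4 kcal/mol at ωB97M-V/def2-TZVP. From B3LYP-D3(BJ)/def2-SVP to M06-2X/6-31G(d)//B3LYP-D3(BJ)/def2-SVP the barrier, counted from the reactant at its lowest located minimum, rises by 9.1 kcal/mol; both barriers are in electronic energy in the gas phase.

Where does the step lead? The step shows a -26.0 kcal/mol reaction energy in electronic energy between the minima at the two ends of the path at ωB97M-V/def2-TZVP//B3LYP-D3(BJ)/def2-SVP in the gas phase. The calculation also yields a -20.8 kcal/mol reaction energy in electronic energy between the reactant and the product, each at its lowest located minimum at ωB97M-V/def2-TZVP//B3LYP-D3(BJ)/def2-SVP in the gas phase. The blind forecast of -18.0 kcal/mol for the reaction energy in electronic energy between the reactant and the product, each at its lowest located minimum at ωB97M-V/def2-TZVP//B3LYP-D3(BJ)/def2-SVP in the gas phase proved 2.8 kcal/mol too high.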